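What does it cost a ring amine to throw out the bromide at the far end of its own four-carbon chain? The drawing to work from: `O=C(N[C@@H]1C[C@@H]2CC[C@H]1C2)[C@H]1Cc2c(sc3ccccc23)C[N:5]1CCC[CH2:9][Br:4]>>O=C(N[C@@H]1C[C@@H]2CC[C@H]1C2)[C@H]1Cc2c(sc3ccccc23)C[N+:5]12CCC[CH2:9]2.[Br-:4]`. In kind, the step is a displacement of bromide by an amine of the same chain, which closes a ring.

I start with what the drawing tells me. The reactant carries a six-membered ring fused to a benzothiophene. N5 is a member of that ring and has three carbon neighbours: a ring methylene next to the benzothiophene, a ring carbon bearing the amide group, and the chain. C9 is the methylene that carries bromine at the end of that chain. The amide nitrogen carries a bicyclic group. Two bonds change: N5-C9 forms and C9-Br4 breaks. In the product N5 has a formal positive charge, and bromide stands apart as an anion. The product has gained a five-membered ring.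

How long are the two bonds at the transition state? The calculated structure has lengths of 1.99 Å for N5-C9 and 2.52 Å for C9-Br4 at the saddle point. The yardsticks on either side are C9-Br4 at 1.96 Å at the reactant end of the path and N5-C9 at 1.51 Å at the product end.

Lengths alone give me no count of how much bonding is present. GFN2-xTB supplied the Wiberg bond orders. So how much of each bond is there at the transition state? The computation gives a bond order of 0.36 for N5-C9 at the saddle point and a bond order of 0.52 for C9-Br4.

Now the price of the step, which is what I care about when I plan a ring closure. A neural network potential named OrbMol v2 provided both energies and geometries. The scale is gas-phase electronic energy, from the minimum on the reactant side, where nothing else is named. For this closure the calculated answer to my opening question is a barrier of 25.7 kcal/mol. The path was traced from one starting conformer.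

And where does the step finish, with the salt pair on the right of the drawing? The closure comes with a reaction energy of -7.9 kcal/mol between the two end minima, the products staying together as an ion pair. The potential approximates ωB97M-V in def2-TZVPD.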